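Two bonds have to be made in `C/[N:2]=[N+:4](\C)[N-:8]c1ccccc1F.Cl[C:7]#[CH:3]>>C[N:2]1[N:4](C)[N:8](c2ccccc2F)[C:7](Cl)=[CH:3]1`: N2-C3 and N8-C7.

As drawn, from left to right, this step is a 1,3-dipolar cycloaddition of an azimine to an alkyne.

The azimine is an open chain of three nitrogen atoms, N2, N4 and N8. N2 carries a methyl group and is doubly bonded to N4. N4, the middle atom, carries another methyl group and a formal positive charge. N8, at the other end of the chain, carries a formal negative charge and an aryl group: a phenyl ring with a fluorine atom on the ring carbon next to the one bonded to N8. The alkyne is chloroethyne, two carbon atoms joined by the triple bond C3-C7; C3 bears a hydrogen atom and C7 a chlorine atom. The new bond N2-C3 links the methyl-bearing end of the chain to the hydrogen-bearing carbon, and the new bond N8-C7 links the aryl-bearing end to the chlorine-bearing carbon. As drawn, the step breaks no bond outright. N2-N4 drops to a single bond, and C3-C7 drops to a double bond. The formal charges on N4 and N8 are gone in the product, where each of the three nitrogen atoms has three single bonds. That product is a five-membered ring with its atoms in the order N2, N4, N8, C7, C3.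

The barriers told here are electronic energies, all at B3LYP-D3(BJ)/def2-SVP; no structure was relaxed in a solvent model: each such model acts on the gas-phase geometries as they are; a barrier is counted from the separated molecules. For this step a barrier of 13.2 kcal/mol in a conductor-like polarizable continuum model of acetonitrile stands beside one of 11.9 kcal/mol in the SMD (solvation model based on density) continuum model of acetonitrile: a change of -1.3 kcal/mol. In the class as counted, 418 steps, the median of the shifts is -1.0 kcal/mol, and -1.5 kcal/mol to -0.5 kcal/mol is the span of eight in ten; this step, itself counted, lies within that span. For a further step that belongs to this class, the class's rule gives that step's barrier in the SMD model of acetonitrile as the one in the conductor-like model of acetonitrile less 1.0 kcal/mol, in most cases within 0.5 kcal/mol, the span's greatest distance from the median; the margin is as wide as the shift scatters in the class and says nothing of a model's accuracy. With this step's own numbers the rule reads 13.2 kcal/mol less 1.0 kcal/mol, or 12.2 kcal/mol; the calculation in the SMD model of acetonitrile gives 11.9 kcal/mol, and that leaves 0.3 kcal/mol, inside the margin; had nothing been taken off, 1.3 kcal/mol would lie between the two.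

How often such an estimate holds was counted on some computed cases of the class; for further cases it may hold less often.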